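`Clc1ccc([N:8]=[N+:4]=[N-:6])cc1.NC(=O)[CH:7]=[CH2:3]>>NC(=O)[C@H:7]1[N:6]=[N:4][N:8](c2ccc(Cl)cc2)[CH2:3]1`

`C[N:8]=[N+:4]=[N-:6].NC(=O)[CH:7]=[CH2:3]>>C[N:8]1[N:4]=[N:6][C@H:7](C(N)=O)[CH2:3]1`

Each of the two reactions drawn here, read from left to right, is a 1,3-dipolar cycloaddition of an azide to an alkene.

Both members share one alkene, acrylamide, `NC(=O)[CH:7]=[CH2:3]`, in which the terminal methylene carbon C3 is double-bonded to C7 and C7 carries the primary amide group. Both also share the three-nitrogen chain of the azide: N8 is bonded to N4, the central atom with the formal positive charge, and N4 is bonded to the terminal atom N6, with the formal negative charge. Two bonds form in each reaction, N8-C3 and N6-C7, joining the two ends of the chain to the two alkene carbons. No bond breaks. As drawn, N8-N4 drops to a single bond and C3-C7 drops to a single bond.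

The one group that is changed stands on N8. In the 4-chlorophenyl member, `Clc1ccc([N:8]=[N+:4]=[N-:6])cc1`, N8 is bonded to a carbon of a benzene ring that has chlorine para to that carbon. In the methyl member, `C[N:8]=[N+:4]=[N-:6]`, N8 carries a methyl group. The changed group therefore sits directly on an atom that gains a bond, whereas the amide group on C7 is common to both members. Each product is a five-membered triazoline ring, running N8, N4, N6, C7, C3, with a double bond between N4 and N6: `NC(=O)[C@H:7]1[N:6]=[N:4][N:8](c2ccc(Cl)cc2)[CH2:3]1` for the 4-chlorophenyl member and `C[N:8]1[N:4]=[N:6][C@H:7](C(N)=O)[CH2:3]1` for the methyl member.

At 1.0 kcal/mol or less a gap counts as too close to call; the kind of energy and the level stay the same throughout: electronic energy, at B3LYP-D3(BJ)/def2-SVP; for either member a barrier is the height above the separated molecules; no structure is optimised anew in the solvent model: the geometries are the gas-phase ones.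

The 4-chlorophenyl member's barrier stands at 10.1 kcal/mol and the methyl member's at 9.0 kcal/mol in the gas phase, a gap of 1.1 kcal/mol with the methyl member as the lower.

For the 4-chlorophenyl member the barrier in a conductor-like polarizable continuum model of acetonitrile is 12.0 kcal/mol, for the methyl member it is 11.6 kcal/mol, a gap of 0.4 kcal/mol: too close to call.

Set against the gas phase, the conductor-like model of acetonitrile moves the 4-chlorophenyl member's barrier by +1.9 kcal/mol and the methyl member's by +2.6 kcal/mol; taken as the methyl member's barrier less the 4-chlorophenyl member's, the gap is -1.1 kcal/mol in the gas phase and -0.4 kcal/mol in the conductor-like model of acetonitrile, a move of 0.7 kcal/mol.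

Over 490 counted pairs, made of 505 reactions of this class, barriers move by 1.4 kcal/mol in the median, gaps by 0.5 kcal/mol, each taken without its sign; in eight of ten pairs the gap moves by 1.1 kcal/mol at most; among the 278 pairs with a called gap in the gas phase the order is the same in the conductor-like model of acetonitrile for 228, the other way round for none and too close to call for 50; this pair is among those counted.

If a further pair of this class is in question, the gap in the conductor-like model of acetonitrile is estimated as the gap in the gas phase, plus or minus 1.1 kcal/mol in eight cases of ten; against a gap's 0.5 kcal/mol, a barrier's own median move is 1.4 kcal/mol: twice as much or more; what is counted is what the change of medium does to a pair's gap, not the error of the continuum model.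

This pair's own move of the gap, 0.7 kcal/mol, lies within the 1.1 kcal/mol that covers eight cases of ten; the methyl member has the lower barrier in the gas phase; in the conductor-like model of acetonitrile the two are too close to call.

How often such an estimate holds was counted on some computed cases of the class; for further cases it may hold less often.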